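Look at the groups in `C1CC1[C:3]([CH:8]=[CH2:7])=[N+:2]=[N-:9]>>C1CC1[C:3]1=[CH:8][CH2:7][N:9]=[N:2]1`. C3 carries the cyclopropyl ring, the vinyl group C8 and C7, and the diazo unit N2 and N9. N2 has the formal plus charge and the terminal N9 has the formal minus charge. C7 is the methylene end of the vinyl group. The atoms N9, N2, C3, C8 and C7 make an open chain, and C7 and N9 are its two ends.

C7-N9 is the new bond, and it closes the chain. C8-C3 rises to a double bond, and C7-C8 and C3-N2 each drop to a single bond. The product has a five-membered ring with two adjacent nitrogens.

The step drawn here, read from left to right, is a 1,5-electrocyclisation of a vinyldiazo compound to a 3H-pyrazole.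

From the structures alone, the forecaster reasoned that the closure should be an allowed pericyclic step. It expected the needed arrangement of the vinyl group to be cheap. The forecaster thought the cyclopropyl ring should raise the barrier slightly. The forecaster reasoned that a high-energy diazo unit would become a cyclic azo compound with a strong new carbon-nitrogen bond, and it concluded that the closure should run strongly downhill.

So how high is the climb? Unless something else is named, an energy here is an electronic energy at ωB97M-V/def2-TZVP on geometries from B3LYP-D3(BJ)/def2-SVP in the gas phase, and a barrier is counted from the reactant at its lowest located minimum. The calculation finds a 26.1 kcal/mol barrier in electronic energy above the reactant at its lowest located minimum at ωB97M-V/def2-TZVP//B3LYP-D3(BJ)/def2-SVP in the gas phase. The blind forecast of 15.0 kcal/mol for the barrier in electronic energy above the reactant at its lowest located minimum at ωB97M-V/def2-TZVP//B3LYP-D3(BJ)/def2-SVP in the gas phase was 11.1 kcal/mol too low.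

Now the same saddle point in other kinds of energy, one at a time. Start with a 25.0 kcal/mol barrier in electronic energy with zero-point energy above the reactant at its lowest located minimum at ωB97M-V/def2-TZVP//B3LYP-D3(BJ)/def2-SVP in the gas phase. Next comes a 24.5 kcal/mol barrier in enthalpy above the reactant at its lowest located minimum at ωB97M-V/def2-TZVP//B3LYP-D3(BJ)/def2-SVP in the gas phase. The third entry is a 25.7 kcal/mol barrier in free energy (harmonic, 1 atm) above the reactant at its lowest located minimum at ωB97M-V/def2-TZVP//B3LYP-D3(BJ)/def2-SVP in the gas phase.

Grimme's treatment of low modes puts each vibration's entropy between that of a harmonic oscillator and that of a free rotor, closer to the rotor the softer the vibration, and it leaves zero-point energy and enthalpy harmonic. With that switched on and the standard state changed, the calculation has a 25.7 kcal/mol barrier in free energy (low modes after Grimme, 1 M) above the reactant at its lowest located minimum at ωB97M-V/def2-TZVP//B3LYP-D3(BJ)/def2-SVP in the gas phase.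

Next, keep the geometries and swap the method. The barrier in electronic energy above the reactant at its lowest located minimum in the gas phase, always with the saddle point and the minima on both sides as optimised at B3LYP-D3(BJ)/def2-SVP, comes to 25.7 kcal/mol at B3LYP-D3(BJ)/def2-SVP, 25.9 kcal/mol at B3LYP-D3(BJ)/def2-TZVP, 28.8 kcal/mol at M06-2X/6-311+G(d,p), 27.6 kcal/mol at ωB97X-D/def2-SVP and 26.1 kcal/mol at ωB97M-V/def2-TZVP.

A continuum solvent comes last. Going from the gas phase to the SMD (solvation model based on density) continuum model of acetonitrile at B3LYP-D3(BJ)/def2-SVP, in electronic energy, lowers the barrier, counted from the reactant at its lowest located minimum, by 1.6 kcal/mol.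

Last stop is the far end of the path. For the whole step the calculation has a -17.4 kcal/mol reaction energy in electronic energy between the minima at the two ends of the path at ωB97M-V/def2-TZVP//B3LYP-D3(BJ)/def2-SVP in the gas phase. The blind forecast of -30.0 kcal/mol for the reaction energy in electronic energy between the separate, relaxed molecules of the two sides at ωB97M-V/def2-TZVP//B3LYP-D3(BJ)/def2-SVP in the gas phase was 13.7 kcal/mol too low.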